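Notes to self on the cycloaddition of `COC(=O)[c:1]1[cH:8][cH:4]o[cH:3]1` with `C[N:2]=[O:7]`. Start with what the drawings show. The furan is a five-membered ring with the ring oxygen between C3 and C4. The methyl ester group sits on C1, and C1 is bonded to C3 on one side and to C8 on the other. C3 is therefore the ring carbon right next to the ester-bearing carbon, while C4 lies across the ring oxygen, next to the unsubstituted C8. The partner is small: N2 carries a methyl group and is double-bonded to O7.

The product is `COC(=O)[C:1]1=[CH:8][C@@H:4]2O[C@H:3]1[O:7][N:2]2C`. Two bonds form: C4-N2 is a new bond, and C3-O7 is a new bond. Inside the old furan, C8-C1 rises to a double bond while C1-C3 and C4-C8 drop to single bonds, and in the partner N2-O7 drops to a single bond. The ring oxygen ends up as a bridge between C3 and C4. At the saddle point the reacting atoms C1, C3, O7, N2, C4 and C8 make a ring of six atoms, and the approach is endo.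

The saddle point and the minima on both sides were optimised at B3LYP-D3(BJ)/def2-SVP; every other level here is a single point on those geometries. Convention for what comes next: energies are given in electronic energy at B3LYP-D3(BJ)/def2-SVP in the gas phase, unless something else is named, and a barrier is counted from the separated molecules.

How high is the barrier at the geometry's own level, and what is left over on the product side? For the climb, the answer is a barrier in electronic energy above the separated molecules at B3LYP-D3(BJ)/def2-SVP in the gas phase that comes to 14.6 kcal/mol. For the products, the calculation finds a reaction energy of -2.8 kcal/mol in electronic energy between the separate, relaxed molecules of the two sides at B3LYP-D3(BJ)/def2-SVP in the gas phase.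

What does the same saddle point give with the other basis set? Here I get a barrier in electronic energy above the separated molecules at B3LYP-D3(BJ)/6-31G(d)//B3LYP-D3(BJ)/def2-SVP in the gas phase that comes to 13.6 kcal/mol. As for the shift, set against B3LYP-D3(BJ)/def2-SVP, B3LYP-D3(BJ)/6-31G(d)//B3LYP-D3(BJ)/def2-SVP moves the barrier, counted from the separated molecules, by 1.0 kcal/mol, which counts as about the same, both in electronic energy in the gas phase. The product side has a reaction energy of -4.7 kcal/mol in electronic energy between the separate, relaxed molecules of the two sides at B3LYP-D3(BJ)/6-31G(d)//B3LYP-D3(BJ)/def2-SVP in the gas phase.

And the third level in the set? The single points yield a barrier in electronic energy above the separated molecules at PBE0-D3(BJ)/def2-TZVP//B3LYP-D3(BJ)/def2-SVP in the gas phase that comes to 13.8 kcal/mol. Alongside it stands a reaction energy of -6.8 kcal/mol in electronic energy between the separate, relaxed molecules of the two sides at PBE0-D3(BJ)/def2-TZVP//B3LYP-D3(BJ)/def2-SVP in the gas phase. For the shift at this level, set against B3LYP-D3(BJ)/def2-SVP, PBE0-D3(BJ)/def2-TZVP//B3LYP-D3(BJ)/def2-SVP moves the barrier, counted from the separated molecules, by 0.8 kcal/mol, which counts as about the same, both in electronic energy in the gas phase.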